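In `FC(F)(F)[c:8]1[n:6][n:4][n:1](C2CC2)[n:3]1`, a trifluoromethyl group stands on C8 and a cyclopropyl group on N1; these two atoms are the only ring atoms that carry a substituent. The ring is five-membered and holds one carbon atom and four nitrogen atoms. Going round it from the carbon, the atoms run C8, N6, N4, N1, N3, and then back to C8. Thus N3 lies between the two substituted atoms and is bonded to each of them, while N4 and N6 are bonded to one another and carry no group. The trifluoromethyl group joins the ring through its carbon atom, which holds three fluorine atoms. The cyclopropyl group joins the ring through one carbon of its three-membered ring, and that carbon is the only one of the three attached to nitrogen. The whole change is written as `FC(F)(F)[c:8]1[n:6][n:4][n:1](C2CC2)[n:3]1>>FC(F)(F)[C:8]#[N+:3][N-:1]C1CC1.[N:6]#[N:4]`. One molecule gives two: the ring opens at two places, as C8-N6 breaks and N1-N4 breaks in the same step, and the pair N4 and N6 leaves the ring. That pair is the product `[N:6]#[N:4]`, dinitrogen, in which N4-N6 is drawn as a triple bond. What remains is the open chain `FC(F)(F)[C:8]#[N+:3][N-:1]C1CC1`, with C8, N3 and N1 in a row. C8-N3 is drawn there as a triple bond. N3 bears a formal positive charge and N1 a formal negative charge, and the chain as a whole is neutral. The trifluoromethyl group stays on C8, at one end of the chain, and the cyclopropyl group stays on N1, at the other end. The carbon-fluorine bonds and the three-membered ring appear unchanged in the product. For this reaction's class there is a card, counted over 39 reactions that we computed ourselves; as drawn, each is a loss of dinitrogen from a 2,5-disubstituted tetrazole to a nitrile imine, and each has a path that joins its two ends; all of them have an acceptor group, an alkyl group or a substituted alkyl group as their varied group. The level is ωB97M-V/def2-TZVP//B3LYP-D3(BJ)/def2-SVP in the gas phase, the energies are electronic, and a barrier counts from the minimum at the reactant end of the path. The card's median barrier is 51.5 kcal/mol, and eight of ten of its barriers lie between 45.7 kcal/mol and 52.9 kcal/mol. The card's test on itself: each member is left out in turn and given the median of the others; the mean absolute error is 2.3 kcal/mol, and 79% of the estimates lie within two kcal/mol. For this reaction the estimate, the median of the other members, is 51.4 kcal/mol. Computed for this reaction itself, the barrier is 51.6 kcal/mol. This barrier lies inside the span in which eight of ten of the card's barriers lie. The estimate came out 0.2 kcal/mol too low, a miss smaller than the card's mean error of 2.3 kcal/mol. At the saddle point, for C8-N6 eight of ten of the card's reactions have 1.78 Å to 1.83 Å, the card estimates 1.81 Å, and the calculation gives 1.78 Å; for N1-N4 eight of ten of the card's reactions have 2.13 Å to 2.26 Å, the card estimates 2.16 Å, and the calculation gives 2.31 Å. Judged by how far the bond changes have come, the transition state is late.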